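Look for two bonds in `c1ccc(O/[CH:4]=[CH:6]/[CH2:9][N:5]=[N+:2]=[N-:3])cc1>>c1ccc(O[C@@H:4]([N:3]=[N+:2]=[N-:5])[CH:6]=[CH2:9])cc1`: N3-C4, which has to be made, and N5-C9, which has to be broken. As drawn, from left to right, this step is a [3,3]-sigmatropic shift of an allylic azide (Winstein rearrangement).

What do you have on the left? A chain of three carbons, C4, C6 and C9, with a phenoxy group at one end and an azide group at the other. C4 carries the oxygen of the phenoxy group and one hydrogen, and a double bond joins it to C6; that double bond is drawn trans. C6 carries one hydrogen. C9 is a methylene carbon, joined by single bonds to C6 and to N5. The phenyl ring on the oxygen stands outside the list of changing bonds.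

Now the azide group: which nitrogen is which? N5 is the nitrogen on carbon, N2 is the central nitrogen with the formal positive charge, and N3 is the free end with the formal negative charge. So the nitrogen that starts on C9 is N5, and the nitrogen that has to bond to C4 is N3, at the opposite end of the azide group.

What about the bonds in between? C4-C6 drops to a single bond, and C9-C6 rises to a double bond. N3-N2 and N2-N5 are each drawn as double bonds on both sides of the arrow.

And what is new on the right? C9 is now a terminal methylene carbon with no nitrogen on it. N5 is the free end of the azide group and bears the formal negative charge. C4 bears hydrogen, the phenoxy oxygen, N3 and C6, four different groups, and it is drawn as a stereocentre with one configuration.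

Geometries from B3LYP-D3(BJ)/def2-SVP; on them electronic energies in the gas phase, barriers from the reactant at its lowest located minimum. The barrier of this step: 23.6 kcal/mol at B3LYP/def2-SVP; 21.6 kcal/mol at B3LYP-D3(BJ)/def2-SVP; the move, -2.0 kcal/mol. For that change the class's median is -2.7 kcal/mol over 46 steps computed alike; eight of ten lie between -2.9 kcal/mol and -2.3 kcal/mol; this step lies over the upper end of that span. The barrier at B3LYP/def2-SVP with the class's median added came within 0.4 kcal/mol of the barrier at B3LYP-D3(BJ)/def2-SVP in eight of ten or more of these steps: allow for as much on a next step of the class. For this step the sum did not come within the allowance: 20.9 kcal/mol, 0.7 kcal/mol from its barrier at B3LYP-D3(BJ)/def2-SVP; without the median added the miss is 2.0 kcal/mol; this step is itself among the 46 steps counted.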